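`Br[C:3]#[N+:4][O-:5].C[N:1](C)/[CH:7]=[CH:2]/C=O`

Two bonds have to be made: C3-C7 forms and O5-C2 forms. Nothing breaks outright. That is my starting inventory.

I look at the partners. One is `Br[C:3]#[N+:4][O-:5]`, a chain of three labelled atoms, C3, N4 and O5, with bromine on C3, a formal plus on N4 and a formal minus on O5. The other is `C[N:1](C)/[CH:7]=[CH:2]/C=O`, where C7 carries the dimethylamino nitrogen N1 and C2 carries the aldehyde group. The ends of the chain meet the two alkene carbons. The product `C[N:1](C)[C@@H:7]1[C:3](Br)=[N:4][O:5][C@H:2]1C=O` is a five-membered ring as drawn.

Now the bonds that stay but change. C3-N4 drops to a double bond. C7-C2 drops to a single bond. I commit to that bookkeeping and move on.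

At the saddle point five of the six labelled atoms form a ring: C3, N4, O5, C2 and C7. N1 stands outside it, attached to C7, and the aldehyde carbonyl group is s-cis to the reacting C7-C2 double bond.

What is open? How high is the barrier? How much energy does the ring closure release? And how does the number depend on the level that evaluates it?

I need a convention for that: energies are given in electronic energy at B3LYP-D3(BJ)/def2-SVP in the gas phase, unless something else is named, and a barrier is counted from the separated molecules. All stationary points, the saddle point and the minima on both sides, were optimised there, and every other level is a single point on those structures.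

The step has a 10.3 kcal/mol barrier in electronic energy above the separated molecules at B3LYP-D3(BJ)/def2-SVP in the gas phase. With it comes a reaction energy in electronic energy between the separate, relaxed molecules of the two sides at B3LYP-D3(BJ)/def2-SVP in the gas phase that comes to -32.6 kcal/mol.

Next I take the two levels that share one functional name. I find a 13.8 kcal/mol barrier in electronic energy above the separated molecules at M06-2X/6-31G(d)//B3LYP-D3(BJ)/def2-SVP in the gas phase. As a shift, going from B3LYP-D3(BJ)/def2-SVP to M06-2X/6-31G(d)//B3LYP-D3(BJ)/def2-SVP, in electronic energy in the gas phase, raises the barrier, counted from the separated molecules, by 3.5 kcal/mol. Its partner shows a 19.8 kcal/mol barrier in electronic energy above the separated molecules at M06-2X/def2-TZVP//B3LYP-D3(BJ)/def2-SVP in the gas phase. Here going from B3LYP-D3(BJ)/def2-SVP to M06-2X/def2-TZVP//B3LYP-D3(BJ)/def2-SVP, in electronic energy in the gas phase, raises the barrier, counted from the separated molecules, by 9.5 kcal/mol.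

Then the next pair of levels. One of them yields a 16.0 kcal/mol barrier in electronic energy above the separated molecules at ωB97X-D/def2-SVP//B3LYP-D3(BJ)/def2-SVP in the gas phase, and going from B3LYP-D3(BJ)/def2-SVP to ωB97X-D/def2-SVP//B3LYP-D3(BJ)/def2-SVP, in electronic energy in the gas phase, raises the barrier, counted from the separated molecules, by 5.7 kcal/mol. The other yields an 18.5 kcal/mol barrier in electronic energy above the separated molecules at ωB97X-D/def2-TZVP//B3LYP-D3(BJ)/def2-SVP in the gas phase, and going from B3LYP-D3(BJ)/def2-SVP to ωB97X-D/def2-TZVP//B3LYP-D3(BJ)/def2-SVP, in electronic energy in the gas phase, raises the barrier, counted from the separated molecules, by 8.2 kcal/mol.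

One level remains. It returns a 15.7 kcal/mol barrier in electronic energy above the separated molecules at ωB97M-V/def2-TZVP//B3LYP-D3(BJ)/def2-SVP in the gas phase. As a shift, going from B3LYP-D3(BJ)/def2-SVP to ωB97M-V/def2-TZVP//B3LYP-D3(BJ)/def2-SVP, in electronic energy in the gas phase, raises the barrier, counted from the separated molecules, by 5.4 kcal/mol. Outside that comparison, for steps much like this one the more reliable ωB97M-V/def2-TZVP puts the reaction energy about 10 kcal/mol lower than B3LYP-D3(BJ)/def2-SVP does, which would make it about -43 kcal/mol for this step.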